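`COB(OC)[C@@H:2]1[O:8][O:9][O:3][C@H:5]1C`

A dimethoxyboryl group sits on C2 and a methyl group on C5, the two neighbouring carbons in the step drawn as `COB(OC)[C@@H:2]1[O:8][O:9][O:3][C@H:5]1C>>C/[CH:5]=[O+:3]\[O-:9].COB(OC)[CH:2]=[O:8]`. The step drawn here, read from left to right, is a cycloreversion of a primary ozonide to a carbonyl oxide and a carbonyl compound.

The reactant `COB(OC)[C@@H:2]1[O:8][O:9][O:3][C@H:5]1C` is a five-membered ring of two carbons and three oxygens, in which the chain O8, O9, O3 links C2 to C5. Each of the two ring carbons carries one hydrogen, and both are drawn as stereocentres. Boron stands outside the ring, bonded to C2 and to two methoxy oxygens. Two bonds break: C5-C2 and O9-O8. C2 and O8 make up the carbonyl compound `COB([CH:2]=[O:8])OC`, whose carbonyl carbon is bonded to boron. O8-C2 rises to a double bond. C5, O3 and O9 make up the carbonyl oxide `C/[CH:5]=[O+:3]\[O-:9]`. C5-O3 rises to a double bond. O3 bears the formal positive charge and O9 the formal negative charge.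

The structures are the gas-phase ones throughout, and a solvent model is laid on them in single-point calculations; the zero of every barrier is the reactant at its lowest located minimum; the barriers told here are electronic energies, all at B3LYP-D3(BJ)/def2-SVP. The barrier of this step is 16.5 kcal/mol in the gas phase, 14.1 kcal/mol in a conductor-like polarizable continuum model of acetonitrile; that makes a shift of -2.4 kcal/mol. In the class as counted, 32 steps, the median shift of the barrier is -3.1 kcal/mol; eight of ten lie between -3.6 kcal/mol and -2.4 kcal/mol; this step is one of the counted; it lies at the upper edge of that span. Where a further step of this class comes in, the barrier in the gas phase less 3.1 kcal/mol serves as the estimate of the one in the conductor-like model of acetonitrile, in most cases within 0.7 kcal/mol, the span's greatest distance from the median; the margin is on the shift alone, not on how true the continuum model is. With this step's own numbers the rule reads 16.5 kcal/mol less 3.1 kcal/mol, or 13.4 kcal/mol, and the calculation in the conductor-like model of acetonitrile has 14.1 kcal/mol, so that 0.7 kcal/mol lies between the two, inside the margin; without the 3.1 kcal/mol of the rule the gap is 2.4 kcal/mol.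

How often such an estimate holds was counted on some computed cases of the class; for further cases it may hold less often.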